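Start with the structures as drawn: `CO[c:2]1[cH:1][cH:4]o[cH:5]1.FC[CH:3]=[O:6]>>CO[C:2]1=[CH:1][C@@H:4]2O[C@H:5]1[O:6][C@@H:3]2CF`. On the five-membered ring, C4 and C5 are the two carbons bonded to the ring oxygen, and each carries a hydrogen. C5 is next to C2, which bears the methoxy group; C4 is next to C1, which bears a hydrogen. On the aldehyde, C3 carries a hydrogen and the fluoromethyl group, and O6 is its carbonyl oxygen. The step drawn here, read from left to right, is a hetero-Diels-Alder reaction of a diene with a heterodienophile.

What must change? Two bonds form, C4-C3 and C5-O6. C1-C2 rises to a double bond, and C1-C4, C2-C5 and C3-O6 drop to single bonds. The saddle point is endo, and at it the reacting atoms form a ring of six atoms. The saddle point and the minima on both sides were optimised at B3LYP-D3(BJ)/def2-SVP; every other level here is a single point on those geometries.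

A barrier is always a barrier at some level, which leaves open questions. How high is this one, and how far does the number differ from level to level? The level is B3LYP-D3(BJ)/def2-SVP in the gas phase, the energies are given in electronic energy and a barrier is counted from the separated molecules, unless something else is named. The calculation finds a barrier of 18.2 kcal/mol in electronic energy above the separated molecules at B3LYP-D3(BJ)/def2-SVP in the gas phase.

What does the level with the dispersion term removed give? Its answer is a barrier of 24.5 kcal/mol in electronic energy above the separated molecules at B3LYP/def2-SVP//B3LYP-D3(BJ)/def2-SVP in the gas phase. And with the dispersion term kept and the basis set changed? That level gives a barrier of 16.6 kcal/mol in electronic energy above the separated molecules at B3LYP-D3(BJ)/6-31G(d)//B3LYP-D3(BJ)/def2-SVP in the gas phase. A different functional on that basis set remains to be checked, and it brings a barrier of 17.7 kcal/mol in electronic energy above the separated molecules at M06-2X/6-31G(d)//B3LYP-D3(BJ)/def2-SVP in the gas phase.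

What of the two ends of the step, taken as separate molecules? The calculation starts from a reaction energy of -2.7 kcal/mol in electronic energy between the separate, relaxed molecules of the two sides at B3LYP-D3(BJ)/def2-SVP in the gas phase. Beside it stands a reaction energy of 3.4 kcal/mol in electronic energy between the separate, relaxed molecules of the two sides at B3LYP/def2-SVP//B3LYP-D3(BJ)/def2-SVP in the gas phase. Then comes a reaction energy of -5.0 kcal/mol in electronic energy between the separate, relaxed molecules of the two sides at B3LYP-D3(BJ)/6-31G(d)//B3LYP-D3(BJ)/def2-SVP in the gas phase. Last comes a reaction energy of -10.3 kcal/mol in electronic energy between the separate, relaxed molecules of the two sides at M06-2X/6-31G(d)//B3LYP-D3(BJ)/def2-SVP in the gas phase.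

Measured from the geometry's own level, what separates each barrier? For the dispersion term, at B3LYP-D3(BJ)/def2-SVP, in electronic energy, the D3(BJ) dispersion term lowers the barrier, counted from the separated molecules, by 6.3 kcal/mol. With the basis set changed, from B3LYP-D3(BJ)/def2-SVP to B3LYP-D3(BJ)/6-31G(d)//B3LYP-D3(BJ)/def2-SVP the barrier, counted from the separated molecules, falls by 1.6 kcal/mol; both barriers are in electronic energy in the gas phase. For the last level, from B3LYP-D3(BJ)/def2-SVP to M06-2X/6-31G(d)//B3LYP-D3(BJ)/def2-SVP the barrier, counted from the separated molecules, moves by 0.5 kcal/mol: the two values count as about the same; both barriers are in electronic energy in the gas phase.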